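Notes to self. The reactant is a xanthate: `CS[C:9](=[S:3])[O:2][C@H:5](C)[CH2:7]CC(=O)C(F)(F)F`. C9 carries three groups: a double-bonded sulfur, S3; a methylsulfanyl group; and O2, the link to the carbon chain. On the other side of O2, C5 bears a methyl group and one hydrogen, and it is the drawn stereocentre. Next to it stands C7, a methylene carbon holding H7. From C7 the chain runs on through one further methylene group to a ketone carbonyl capped by a trifluoromethyl group. Across the arrow stand two molecules, `CS[C:9]([SH:3])=[O:2]` and `C/[CH:5]=[CH:7]/CC(=O)C(F)(F)F`. As drawn, from left to right, this step is a Chugaev elimination.

The product holding C9 has O2 as its carbonyl oxygen, S3 as a thiol sulfur carrying the former H7, and the methylsulfanyl group. The other product is an open-chain alkene ketone. Its double bond joins C5 and C7 and is drawn trans, with the methyl group on C5 and the methylene group of the chain on C7. Each of these two alkene carbons carries one hydrogen, and the drawn stereocentre is gone.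

One bond is new, H7-S3. Two are gone, H7-C7 and C5-O2, and H7 passes from C7 to S3. C7-C5 rises to a double bond, O2-C9 rises to a double bond, and C9-S3 drops to a single bond. At the transition state the reacting atoms H7, S3, C9, O2, C5 and C7 form a ring of six atoms.

One set of geometries, optimised at B3LYP-D3(BJ)/def2-SVP, serves both levels; the comparison is of electronic energies in the gas phase; reaction energies are differences between the separate, relaxed molecules of the two sides. The reaction energy of this step is 17.1 kcal/mol at B3LYP-D3(BJ)/def2-SVP, 13.8 kcal/mol at ωB97M-V/def2-TZVP; the shift is -3.3 kcal/mol. Over 148 counted steps of this class, the median shift is -2.2 kcal/mol and eight of ten fall between -3.2 kcal/mol and -0.7 kcal/mol; this step is among those counted and lies under that span. Given a further step of the class, take 2.2 kcal/mol off the value at B3LYP-D3(BJ)/def2-SVP, and the result estimates that step's reaction energy at ωB97M-V/def2-TZVP, allowing 1.5 kcal/mol, as far as that span reaches from the median; such a margin covers the move from one level to the other and says nothing of the error left at the second. On this step: 17.1 kcal/mol less 2.2 kcal/mol gives 14.9 kcal/mol, against 13.8 kcal/mol at ωB97M-V/def2-TZVP; the difference, 1.1 kcal/mol, is inside the margin; since the margin is the span's longer side, a step beyond the end nearer the median can still lie inside it.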